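How high is the barrier of this step? I turn to the drawing and read it atom by atom.

`[Pd+:2]<-1<-2([c:3]3cncc(Cl)c3NNC(=O)C3Cc4c(C3)cccc4)(<-[P:6](CCC[P:5]2(C)C)(C)C)<-[CH2:4]=[CH2:1]1>>[Pd+:2]1<-2(<-[c:3]3([CH2:4][CH2:1]1)c(NNC(C1Cc4ccccc4C1)=O)c(cnc3)Cl)<-[P:6](C)(CCC[P:5]2(C)C)C`

The drawing shows an insertion of an alkene into a bond between cationic palladium and an aryl carbon. I begin with what sits on the metal: Pd2 carries C3, the ethylene carbons C1 and C4, and the phosphorus atoms P5 and P6. Energies and geometries were obtained with a neural network potential named OrbMol v2. At the start Pd2 bears bis(dimethylphosphino)propane. C3 belongs to a pyridine ring. The ring carbon beside C3 bears a hydrazide chain, whose carbonyl carbon is attached to an indane unit. The next ring carbon along carries a chlorine. The other ring neighbour of C3 is a carbon bonded to the ring nitrogen. The system is a cation with one charge, taken without a counterion. At the start the alkene already lies in the plane of the other ligands, and the cost of turning it from an upright form is not counted. On Pd2, C3 lies opposite P6 at the start and C1 opposite P5 at the end, and no rearranged form was calculated. In the end structure C4 sits between C1 and C3, and C1 is bonded to Pd2. In the drawing C3-C4 forms while Pd2-C4 breaks, C1-C4 drops from a double to a single bond and Pd2-C3 loosens.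

The forecaster had the structures, the type of step, the method and a remark on the start, and no number. The forecaster took the diphosphine for a strong, electron-rich donor with small methyl groups, firm on the alkene while leaving the aryl carbon reactive on the metal. The positive metal, it reasoned, made the ethylene electrophilic enough to accept the migrating aryl group, and it pictured a compact saddle point with little turning beyond a tilt toward C3. The forecaster reasoned that the aryl pi system could begin to overlap with C4 while C3 stayed on palladium, which argued for a modest barrier. Against that stood the electron-poor chloropyridine ring, a weaker nucleophile held more tightly by the metal, and the crowding from the hydrazide beside it, and these pushed its estimate up a little. For the end it weighed a carbon-carbon pi bond traded for a sigma bond against alkene donation only partly recovered through a weak contact with the poor ring, and it settled on moderate exothermicity. It pictured the new carbon-carbon bond at the transition state as still well short of full bonding, with Pd2-C3 stretched only slightly while the aryl carbon bridged the metal and C4.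

Now the calculation. OrbMol v2 aims to copy ωB97M-V/def2-TZVPD; a small network trained at this level on similar steps corrected its electronic energies. I take the barrier first. Barriers count from the first minimum, in gas-phase electronic energy, unless said otherwise. The step asks for a climb of 8.6 kcal/mol in electronic energy to the saddle point. A single starting conformer underlies the barrier. Beside that I set a barrier of 8.2 kcal/mol in free energy (298 K, one atmosphere, low modes treated after Grimme). The correction enters the electronic energy only, and the thermal terms are the potential's own. On the barrier in electronic energy the forecaster gave 15.0 kcal/mol, which is 6.4 kcal/mol too high.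

Now I turn to the end of the step. The step ends 15.5 kcal/mol below its start in electronic energy. In free energy at 298 K the end lies at -15.3 kcal/mol against the start. I also note a return barrier of 24.1 kcal/mol in electronic energy. On end minus start in electronic energy the forecaster named -14.0 kcal/mol, which is 1.5 kcal/mol too high.

Last, I go through the geometry, starting with the new bond. C3-C4 comes to 2.05 Å in the transition structure, against 2.69 Å at the start and 1.53 Å at the end. For C3-C4 at the saddle the guess was 2.00 Å, 0.05 Å too short. C1-C4 passes from 1.35 Å at the start to 1.42 Å at the saddle point and to 1.53 Å at the end. Then I look at the metal. At the start Pd2-C3 is 2.07 Å, at the transition state 2.13 Å. On Pd2-C3 at the saddle point the forecaster offered 2.14 Å, which is 0.01 Å too long. Pd2-C4 passes from 2.35 Å through 2.37 Å at the transition state to 2.73 Å. Pd2-C1 goes from 2.13 Å at the saddle to 2.06 Å at the end. Pd2-P6 is 2.37 Å at the start, 2.29 Å in the transition state and 2.23 Å at the end. At the transition state Pd2-P5 is 2.31 Å; it is 2.28 Å at the start and 2.37 Å at the end. C3 stays on Pd2 at the end in a looser hold, drawn as an arrow.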